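What is the barrier of this ring opening, when one saddle point seems to be quoted as so many different numbers?

That is a fair question, so let us take it slowly, and begin with the drawing: `C[C@@H:7]1[C:1](=O)[CH:3]=[C:4]1C1OCCO1>>C/[CH:7]=[C:4](/C1OCCO1)[CH:3]=[C:1]=O`. The four-membered ring holds C1, C3, C4 and C7. C1 carries the carbonyl oxygen, C7 carries a methyl group and a hydrogen, C3 carries a hydrogen, and C4 carries a five-membered ring with two oxygens. The bond C1-C7 breaks. As drawn, from left to right, this step is an electrocyclic ring opening of a cyclobutenone to a vinylketene.

From these structures the forecaster reasoned that the methyl group on C7 would turn inward as the ring opens. It expected that inward turn to push the barrier upward. The forecaster reasoned that opening the ring would pay, while giving up the carbonyl for a ketene would cost about as much. The forecaster concluded that the inward methyl would push the reaction energy upward too, and it expected a product lying above the reactant.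

Before any height can mean anything, we must fix a convention: energies are given in electronic energy at ωB97M-V/def2-TZVP//B3LYP-D3(BJ)/def2-SVP in the gas phase, unless something else is named, and a barrier is counted from the reactant at its lowest located minimum. The climb to the saddle point then comes out as a barrier of 31.9 kcal/mol in electronic energy above the reactant at its lowest located minimum at ωB97M-V/def2-TZVP//B3LYP-D3(BJ)/def2-SVP in the gas phase. On the height of that climb, the blind forecast of 33.0 kcal/mol for the barrier in electronic energy above the reactant at its lowest located minimum at ωB97M-V/def2-TZVP//B3LYP-D3(BJ)/def2-SVP in the gas phase lies 1.1 kcal/mol over the calculated value and counts as a hit.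

Now change the kind of energy, one term at a time. Zero-point energy is the vibrational energy that a molecule keeps even in its lowest state. With that term included, the calculation has a barrier of 30.3 kcal/mol in electronic energy with zero-point energy above the reactant at its lowest located minimum at ωB97M-V/def2-TZVP//B3LYP-D3(BJ)/def2-SVP in the gas phase. Enthalpy brings a barrier of 30.3 kcal/mol in enthalpy above the reactant at its lowest located minimum at ωB97M-V/def2-TZVP//B3LYP-D3(BJ)/def2-SVP in the gas phase. The harmonic treatment of free energy brings a barrier of 30.3 kcal/mol in free energy (harmonic, 1 atm) above the reactant at its lowest located minimum at ωB97M-V/def2-TZVP//B3LYP-D3(BJ)/def2-SVP in the gas phase. The low modes get their own treatment in a barrier of 30.3 kcal/mol in free energy (low modes after Grimme, 1 atm) above the reactant at its lowest located minimum at ωB97M-V/def2-TZVP//B3LYP-D3(BJ)/def2-SVP in the gas phase. Changing the standard state leaves us with a barrier of 30.3 kcal/mol in free energy (low modes after Grimme, 1 M) above the reactant at its lowest located minimum at ωB97M-V/def2-TZVP//B3LYP-D3(BJ)/def2-SVP in the gas phase.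

Next, keep the geometries and change the method: the barrier in electronic energy above the reactant at its lowest located minimum in the gas phase, always with the saddle point and the minima on both sides as optimised at B3LYP-D3(BJ)/def2-SVP, comes to 28.9 kcal/mol at B3LYP-D3(BJ)/def2-SVP, 29.0 kcal/mol at B3LYP-D3(BJ)/6-31G(d), 31.5 kcal/mol at PBE0-D3(BJ)/def2-SVP, 33.8 kcal/mol at ωB97X-D/def2-SVP and 31.9 kcal/mol at ωB97M-V/def2-TZVP. Take these one at a time. For the first alternative, set against B3LYP-D3(BJ)/def2-SVP, B3LYP-D3(BJ)/6-31G(d)//B3LYP-D3(BJ)/def2-SVP moves the barrier, counted from the reactant at its lowest located minimum, by 0.1 kcal/mol, which counts as about the same, both in electronic energy in the gas phase. For the second, set against B3LYP-D3(BJ)/def2-SVP, PBE0-D3(BJ)/def2-SVP//B3LYP-D3(BJ)/def2-SVP raises the barrier, counted from the reactant at its lowest located minimum, by 2.6 kcal/mol, both in electronic energy in the gas phase. For the third, set against B3LYP-D3(BJ)/def2-SVP, ωB97X-D/def2-SVP//B3LYP-D3(BJ)/def2-SVP raises the barrier, counted from the reactant at its lowest located minimum, by 4.9 kcal/mol, both in electronic energy in the gas phase.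

The last change wraps the molecule in a continuum, and going from the gas phase to a conductor-like polarizable continuum model of toluene at B3LYP-D3(BJ)/def2-SVP, in electronic energy, moves the barrier, counted from the reactant at its lowest located minimum, by 1.0 kcal/mol, which counts as about the same. A second model of that medium comes next: going from the gas phase to the SMD (solvation model based on density) continuum model of toluene at B3LYP-D3(BJ)/def2-SVP, in electronic energy, raises the barrier, counted from the reactant at its lowest located minimum, by 1.3 kcal/mol. With the other medium, going from the gas phase to a conductor-like polarizable continuum model of acetonitrile at B3LYP-D3(BJ)/def2-SVP, in electronic energy, raises the barrier, counted from the reactant at its lowest located minimum, by 1.8 kcal/mol. Its second model completes the set: going from the gas phase to the SMD (solvation model based on density) continuum model of acetonitrile at B3LYP-D3(BJ)/def2-SVP, in electronic energy, raises the barrier, counted from the reactant at its lowest located minimum, by 2.0 kcal/mol.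

So where does the step lead? The path closes with a reaction energy of -2.7 kcal/mol in electronic energy between the minima at the two ends of the path at ωB97M-V/def2-TZVP//B3LYP-D3(BJ)/def2-SVP in the gas phase. The same two minima also show a reaction energy of -5.2 kcal/mol in electronic energy between the minima at the two ends of the path at B3LYP-D3(BJ)/def2-SVP in the gas phase. The separate molecules show a reaction energy of -4.6 kcal/mol in electronic energy between the separate, relaxed molecules of the two sides at ωB97M-V/def2-TZVP//B3LYP-D3(BJ)/def2-SVP in the gas phase. The blind forecast of 2.0 kcal/mol for the reaction energy in electronic energy between the separate, relaxed molecules of the two sides at ωB97M-V/def2-TZVP//B3LYP-D3(BJ)/def2-SVP in the gas phase lies 6.6 kcal/mol over the calculated value.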